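A: The forecaster saw this drawing: `C(c1ccccc1)[N:9]1[C@H](CC)C[C@]2(C[C@@H]1CC)C(N(C(=O)N2c1ccccc1)Cc1ccc(cc1)[N+](=O)[O-])=O.C[CH2:4][Br:8]>>CC[C@@H]1C[C@]2(C[C@H](CC)[N@+:9]1(Cc1ccccc1)[CH2:4]C)C(=O)N(Cc1ccc([N+](=O)[O-])cc1)C(=O)N2c1ccccc1.[Br-:8]`. The forecaster reasoned that two neutral partners would end as a separated pair of charges. It reasoned that nothing would stabilize that developing charge, and it expected the barrier to pay for this.

B: Which bonds are at stake?

A: N9-C4 forms and C4-Br8 breaks. The bromoethane carries its bromine on C4, and N9 is the ring nitrogen of the substrate that bears the benzyl group. In kind, the step is an SN2 attack on an alkyl halide by a tertiary amine.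

B: What else bears on the height, from the structures alone?

A: The forecaster pictured N9 as badly hemmed in by two ethyl-bearing ring carbons and a benzyl group. It expected the incoming carbon to have to push past them. The methyl group on C4 should hinder backside attack further.

B: Anything pulling the other way?

A: The forecaster thought the alkyl groups would make the amine rich in electrons. The large substrate should offer the departing bromide some stabilizing contacts. Those effects should offset the rest only in part.

B: And the two bonds at the top of the barrier?

A: The forecaster reasoned that bromide would need a good deal of charge before the peak, so C4-Br8 should be strongly stretched. The forecaster expected repulsion around N9 to keep N9-C4 long compared with an unhindered case.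

B: Now the calculation. What stands behind its numbers?

A: OrbMol v2 (a neural network potential) gave both geometries and energies. Barriers count from the partners' complex, in gas-phase electronic energy, where nothing else is named.

B: How high, then?

A: The calculation yields a 33.2 kcal/mol barrier. The blind forecast of 29.0 kcal/mol for the barrier was 4.2 kcal/mol too low. The path was traced from one initial conformer.

B: How straight is the line through the reacting carbon?

A: The computed structure shows N9-C4-Br8 at 155° at the saddle point.

B: And the bond that breaks?

A: Wiberg bond orders and charges were computed with GFN2-xTB. C4-Br8 shows a C4-Br8 bond order of 0.52 at the transition state. For its length, the calculation sets a C4-Br8 distance of 1.96 Å in the path's first minimum beside C4-Br8 measuring 2.55 Å at the transition state. The guess of 2.60 Å for C4-Br8 came out 0.05 Å too long.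

B: The bond that forms?

A: N9-C4 shows an N9-C4 bond order of 0.34. The computed structures place an N9-C4 distance of 1.52 Å at the path's end beside an N9-C4 distance of 2.05 Å at the transition state. The forecast of 2.10 Å for N9-C4 ended up 0.05 Å too long. The potential approximates ωB97M-V/def2-TZVPD.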